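How high is the barrier that an indole must climb to swing through the plane of the pyridine ring that carries it? The case discussed here is one substituted pyridine, drawn as `c1(-c2nc(OC)[c:10]([c:9]([cH:5]2)-[c:2]2[c:8]3c(ccc[cH:6]3)n(C)[cH:7]2)[C:4]#N)oc2c(c1)cccc2`. The six-membered pyridine ring carries a methoxy group, a benzofuran attached through its furan ring, a cyano group and the indole, whose ring nitrogen holds a methyl group. The moving part is C2-C9, the bond from C9 of the pyridine to C2 of the five-membered indole ring. No bond forms or breaks: this is the passage of two linked aromatic rings through a common plane. Of the four atoms beside the axis, C7 bears a hydrogen, C8 belongs to a fused ring, C5 bears a hydrogen and C10 bears a cyano group. Going through the plane brings C8 past C5 and C7 past C10. Both geometries and energies stem from a neural network potential named OrbMol v2.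

The forecaster read the bond as a link between an electron-poor cyanopyridine and an electron-rich indole. In the flat form, the forecaster reasoned, the peri hydrogen H6 pressed against H5 in a real hydrogen-hydrogen clash, much as in a biaryl. The opposite contact, H7 against the nitrile carbon C4, looked mild, for the five-membered ring splayed H7 outward and the linear nitrile was slim, and this was judged the kinder of the two flat arrangements, as the other pushed H6 directly into the nitrile. Donor-to-acceptor conjugation, the forecaster judged, favoured flattening, paid for part of these clashes and kept the minimum away from perpendicular. The start was therefore pictured as twisted, a little beyond an unsubstituted aryl indole on account of the nitrile. The barrier through the plane was taken to be low, needing only slight splaying of the nitrile and in-plane bending at C2 and C9. The methoxy and benzofuran groups seemed too remote to act except weakly, through electronics.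

The calculation can now be set against that reasoning, point by point. The potential was trained to match ωB97M-V/def2-TZVPD. How far do the two rings turn from each other? At the transition state the angle between the two ring planes comes to 0°; it is about 35° in the first minimum and about 35° in the second minimum. The guess for the twist at the start, 44°, lay about 9° too wide. The torsion C8-C2-C9-C10 is 180° at the saddle point. How tight do the contacts become during the crossing? At the saddle point, where C8 meets C5, H6···H5 is down to 1.78 Å. At the saddle point, where C7 meets C10, H7···C4 is down to 2.31 Å. Does the bond at the axis respond? C2-C9 keeps the value 1.46 Å from start to end. And what of the outer angle at C2? The angle C7-C2-C9 is 127° in the first minimum, 126° in the transition structure and 127° in the second minimum. What does the crossing cost? Barriers start from the first minimum, as gas-phase electronic energy. The passage carries a barrier of 2.5 kcal/mol. The barrier rests on a single starting conformer. The end lies at 0.0 kcal/mol against the start, which counts as level. For the barrier the guess stood at 4.0 kcal/mol, 1.5 kcal/mol too high. Only this passage was computed, not the one that brings C8 past C10.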